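`O=C(Oc1ccc(-n2ccnc2)cc1)c1cc[c:5]([Br:1])cc1.[Cu:3]<-1([N:4]2C(=[O:2])CCC2)<-[NH:6](CC[NH]1C)C`

The organic partner is an aryl bromide, with Br1 on ring carbon C5 and, para to it, an ester group that links the ring to another benzene ring carrying an imidazole ring through nitrogen. The step reads: `O=C(Oc1ccc(-n2ccnc2)cc1)c1cc[c:5]([Br:1])cc1.[Cu:3]<-1([N:4]2C(=[O:2])CCC2)<-[NH:6](CC[NH]1C)C>>[Cu:3]<-1(<-[NH:6](C)CC[NH]1C)([Br:1])([c:5]1ccc(C(=O)Oc2ccc(-n3ccnc3)cc2)cc1)[N:4]1CCCC1=[O:2]`. What happens here is the cleavage of an aryl-halogen bond at a neutral copper complex, an oxidative addition. In the drawing Cu3-C5 and Cu3-Br1 form while C5-Br1 breaks. In the starting complex Cu3 holds dimethylethylenediamine and a deprotonated pyrrolidinone; N4 is bonded to the carbonyl carbon bearing O2, and H6 sits on a nitrogen of the diamine. OrbMol v2 (a neural network potential) provided the energies and coordinates. The complex was taken as a singlet throughout. The two drawn molecules lie together as one complex at the start. At the start the aryl halide lies beside the complex and is not bound to Cu3, so the barrier holds its whole approach.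

The forecaster was given the drawing, the kind of step, the method and a note on the starting form, and no number. The forecaster took the anion on N4 as the main donor, which with the neutral diamine made Cu3 fairly electron-rich, although the acyl group and the spread of charge onto O2 tempered that donation. The amine donors, it reasoned, pushed electrons into the metal without competing for back-donation, which helped the metal give up electrons to the aryl bromide. The para ester was held to withdraw electrons, lower the carbon-bromine antibonding orbital and make C5 more receptive, while stacking or contacts of the imidazolyl aryl ester with the amine hydrogen H6 were thought to stabilise the starting minimum a little. The forecaster judged that the reluctance of copper to give up further electrons still pointed to a substantial barrier from a bound encounter minimum. The crowded product was judged to lie above the start, as the new bonds to Cu3 did not fully repay the broken C5-Br1 bond and the stability copper lost in giving up electrons. It reasoned that an uphill step implied a late-ish saddle point, with Cu3-C5 almost formed and C5-Br1 clearly stretched.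

OrbMol v2 was fitted to ωB97M-V/def2-TZVPD; a small network taught at that level on similar steps corrected its electronic energies. At the outset H6···O2 is 1.9 Å, at the top 1.8 Å, at the finish 1.9 Å. Barriers are counted from the starting minimum, as gas-phase electronic energy. The path from start to end crosses a 14.1 kcal/mol barrier. The start is one located arrangement of the partners, in one conformer, which need not be the lowest. The end lies 8.3 kcal/mol above the start. The verdicts on energy follow. On the barrier the forecaster gave 26.0 kcal/mol, which is 11.9 kcal/mol too high. For the end minus the start the forecast came to 9.0 kcal/mol, 0.7 kcal/mol too high.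

The geometry of the path comes next. C5-Br1 moves from 1.90 Å through 2.19 Å at the top to 3.04 Å. The forecast of 2.15 Å for C5-Br1 at the saddle proved 0.04 Å too short. Cu3-C5 is 2.04 Å at the top and 1.91 Å at the finish. The guess for Cu3-C5 at the saddle, 1.97 Å, ended up 0.07 Å too short. The remaining distances and angles around the metal complete the picture. Cu3-Br1 moves from 2.39 Å at the top to 2.35 Å at the finish. Cu3-N4 passes from 1.97 Å at the top to 1.90 Å at the finish. The angle C5-Cu3-Br1 goes from 59° at the top to 91° at the finish. At the top the angle N4-Cu3-C5 is 99°, at the finish 84°. At the end of this step one nitrogen of the chelating ligand is held only loosely by copper.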